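Bonds to make and break in `C=[CH:2][CH:7](N)/[C:1](C)=[CH:3]\[NH2:6]>>[H]/[N:6]=[CH:3]/[C:1](C)=[CH:7]/N.C=[CH2:2]`: C2-H6 is made, N6-H6 and C7-C2 are broken. What changes in this step is this: a carbon-hydrogen bond forms, a carbon-carbon bond breaks, a hydrogen-nitrogen bond breaks, a carbon-carbon single bond becomes a double bond, a carbon-nitrogen single bond becomes a double bond and a carbon-carbon double bond becomes a single bond; the class of this step holds steps that start from one molecule, taken from a public data set and computed anew, that share one pattern of such changes with it. For the class it counts which bonds change and which of them share an atom, nothing else in the molecule; no member has more than 9 non-hydrogen atoms.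

Reading the reactant along its open chain: a vinyl group, with C2 as its inner carbon, hangs on C7. C7 is a saturated carbon that carries an amino group and one hydrogen, and it joins C1. C1 bears a methyl group and is double-bonded to C3. C3 carries one hydrogen and the nitrogen N6, which has two hydrogens, one of them H6. As drawn, C7 and N6 are cis across the C3-C1 double bond. At the saddle point the reacting atoms C2, H6, N6, C3, C1 and C7 form a ring of six atoms. H6 passes from N6 to C2, and the vinyl group parts from C7 as ethene, with the former H6 on C2 where C7 used to be. Along the rest of the chain, C3-N6 rises to a double bond, C3-C1 drops to a single bond and C1-C7 rises to a double bond. The other product is new at both ends: N6 is now an imine nitrogen with one hydrogen, and C7 now carries its amino group on a carbon-carbon double bond.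

Both barriers are electronic energies in the gas phase, counted from the minimum at the reactant end of the path, on geometries from B3LYP-D3(BJ)/def2-SVP. 45.3 kcal/mol at B3LYP/def2-SVP, 44.9 kcal/mol at B3LYP-D3(BJ)/def2-SVP: this step's barrier moves by -0.4 kcal/mol between the two. The 30 steps of its class computed alike show -0.5 kcal/mol in the median for that change, eight of ten between -1.4 kcal/mol and 0.0 kcal/mol: this step lies inside that span. In the median the class hardly moves, by -0.5 kcal/mol: what matters is the allowance; for a next step computed alike expect the barrier at B3LYP-D3(BJ)/def2-SVP within 0.9 kcal/mol of its barrier at B3LYP/def2-SVP plus the class's median: eight of ten or more of the counted steps lay inside. Left as it stands, this step's 45.3 kcal/mol at B3LYP/def2-SVP lies 0.4 kcal/mol from its barrier at B3LYP-D3(BJ)/def2-SVP; adding the median gives 44.8 kcal/mol and leaves 0.1 kcal/mol: within the allowance. This step is itself among the 30 steps counted. This step's barrier is better taken from ωB97M-V/def2-TZVP, which on the same geometries gives 53.3 kcal/mol.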